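`O=[C:3]1[CH2:8][C@:2](c2ccccc2)(c2ccccc2F)[O:9]1>>O=[C:3]=[O:9].Fc1ccccc1[C:2](c1ccccc1)=[CH2:8]`

`N#Cc1cccc([C@:2]2(c3ccccc3)[CH2:8][C:3](=O)[O:9]2)c1>>N#Cc1cccc([C:2](c2ccccc2)=[CH2:8])c1.O=[C:3]=[O:9]`

Each of the two reactions drawn here, read from left to right, is a loss of carbon dioxide from a beta-lactone ([2+2] cycloreversion to an alkene).

Same in both, the 2-fluorophenyl member and the 3-cyanophenyl member: the reactant is a beta-lactone, a four-membered ring with two aryl groups on a single ring carbon. Walking round the ring: C3 is the carbonyl carbon, C8 a methylene, C2 the quaternary carbon, and O9 the ring oxygen, bonded to C2 and to C3. Each member has a plain phenyl ring on C2. Two bonds break, C8-C3 and C2-O9. C8-C2 rises to a double bond, and O9-C3 rises to a double bond. No new pair of atoms gets bonded; the four-membered ring comes apart into two molecules. One is carbon dioxide, `O=[C:3]=[O:9]`, built from C3, O9 and the carbonyl oxygen. The other is an alkene made of C2 and C8, with C8 now a terminal methylene and both aryl groups still on C2.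

The one thing that changes is the second aryl group on C2, so it is bonded directly to a reacting atom, one that loses its bond to O9. In the 2-fluorophenyl member, the fluorine stands on the aryl ring carbon next to the one bonded to C2, and the alkene is `[CH2:8]=[C:2](c1ccccc1)c1ccccc1F`. In the 3-cyanophenyl member, the cyano group stands two positions along that ring from the carbon bonded to C2, and the alkene is `C=C(c1ccccc1)c1cccc(C#N)c1`.

A gap is called only where it is larger than 1.0 kcal/mol; no structure is optimised anew in the solvent model: the geometries are the gas-phase ones; the zero of both barriers is the reactant at its lowest located minimum; all barriers here are electronic energies from one level, B3LYP-D3(BJ)/def2-SVP.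

In the gas phase the calculation gives 29.7 kcal/mol for the 2-fluorophenyl member and 28.5 kcal/mol for the 3-cyanophenyl member: the two lie 1.2 kcal/mol apart, and the 3-cyanophenyl member has the lower barrier.

The barriers in a conductor-like polarizable continuum model of acetonitrile are 22.5 kcal/mol for the 2-fluorophenyl member and 22.1 kcal/mol for the 3-cyanophenyl member; with 0.4 kcal/mol between the two, the barriers are too close to call.

Going from the gas phase to the conductor-like model of acetonitrile, the barrier of the 2-fluorophenyl member moves by -7.2 kcal/mol, that of the 3-cyanophenyl member by -6.4 kcal/mol; the gap between the two, counted as the 3-cyanophenyl member's barrier less the 2-fluorophenyl member's, changes from -1.2 kcal/mol to -0.4 kcal/mol, by 0.8 kcal/mol.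

For the 196 pairs counted in this class, which 106 reactions make up, the median size of a barrier's move is 4.3 kcal/mol, that of a gap's move 1.4 kcal/mol; 3.1 kcal/mol or less holds for eight of ten gaps; 151 of the pairs have a gap that is called in the gas phase: in the conductor-like model of acetonitrile the order is kept in 140 of these, turned round in none and too close to call in 11; this pair is one of those counted.

Should a further pair of this class come up, the gap in the gas phase carries over to the conductor-like model of acetonitrile as it is, within 3.1 kcal/mol in eight cases of ten; a single barrier is another matter: its median move, 4.3 kcal/mol, is at least twice the gap's, 1.4 kcal/mol; how true the continuum model is lies outside these numbers.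

This pair's gap moves by 0.8 kcal/mol, within the 3.1 kcal/mol that eight of ten keep; and the order that is called in the gas phase cannot be called in the conductor-like model of acetonitrile.

How often such an estimate holds was counted on some computed cases of the class; for further cases it may hold less often.

With the geometries unchanged, a better level, ωB97M-V/def2-TZVP, gives gas-phase barriers of 36.8 kcal/mol for the 2-fluorophenyl member and 36.0 kcal/mol for the 3-cyanophenyl member.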